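`CO[C:4](=O)[C@@:1]1(C)[CH:6]=[CH:7][C:5](c2cc(F)cc(F)c2)=[CH:2]1>>CO[C:4](=O)[C@@H:6]1[C:1](C)=[CH:2][C:5](c2cc(F)cc(F)c2)=[CH:7]1`

`CO[C:4](=O)[C@@:1]1(C)[CH:6]=[CH:7][C:5](N(C)C(C)=O)=[CH:2]1>>CO[C:4](=O)[C@@H:6]1[C:1](C)=[CH:2][C:5](N(C)C(C)=O)=[CH:7]1`

Read from left to right, both reactions drawn here are of one class: each is a [1,5]-sigmatropic shift of an acyl group around a cyclopentadiene ring.

The two structures differ in one group, the one on C5. In the 3,5-difluorophenyl member, C5 bears a benzene ring with two fluorine atoms; in the acetyl(methyl)amino member, it bears a nitrogen atom that carries a methyl group and an acetyl group. Everything else is common to both reactants. Each is a five-membered carbon ring whose atoms run C1, C6, C7, C5, C2 and back to C1. C1 is the one saturated ring carbon, and it bears a methyl group and a methyl ester group, whose carbonyl carbon is C4. The ring double bonds are C6-C7 and C5-C2.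

In both members, C4-C6 forms and C4-C1 breaks, which carries the ester group from C1 to the neighbouring ring carbon C6. In the same step, C1-C2 rises to a double bond and C7-C5 rises to a double bond, while C6-C7 drops to a single bond and C5-C2 drops to a single bond. C4, C1 and C6 are the atoms that gain or lose a bond. C5 is bonded to none of them: C2 stands between it and C1, and C7 between it and C6. Each product is an isomer of its reactant and again a cyclopentadiene, in which C6 bears the ester group and a hydrogen atom, C1 bears the methyl group, and C5 keeps the group that differs.

The two barriers have the same kind of zero: the reactant at its lowest located minimum; which barrier is the lower is said only for gaps over 1.0 kcal/mol; the numbers compared are barriers at B3LYP-D3(BJ)/def2-SVP in the gas phase; one set of geometries, from B3LYP-D3(BJ)/def2-SVP, serves both kinds of energy, and the harmonic frequencies come from there too; a free energy here means 298.15 K and an ideal gas at 1 atm for every molecule.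

The 3,5-difluorophenyl member's barrier stands at 28.2 kcal/mol and the acetyl(methyl)amino member's at 27.2 kcal/mol in electronic energy: the two lie 1.0 kcal/mol apart, too close to call.

In free energy, the 3,5-difluorophenyl member has a barrier of 28.9 kcal/mol and the acetyl(methyl)amino member one of 26.9 kcal/mol; the gap is 2.0 kcal/mol, and the lower barrier is the acetyl(methyl)amino member's.

Going from electronic energy to free energy, the barrier of the 3,5-difluorophenyl member moves by +0.7 kcal/mol, that of the acetyl(methyl)amino member by -0.3 kcal/mol; the acetyl(methyl)amino member's barrier less the 3,5-difluorophenyl member's makes a gap of -1.0 kcal/mol before the change and of -2.0 kcal/mol after, a move of 1.0 kcal/mol.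

Across 155 counted pairs of 129 reactions in this class, by size, the median move is 0.6 kcal/mol for a barrier and 0.5 kcal/mol for a gap, and eight gaps of ten move by 1.0 kcal/mol or less; taken over the 65 pairs whose gap is called in electronic energy: the same order in free energy in 55, the other order in none, too close to call in 10; the class's count takes in this pair too.

As for a further pair of this class, the gap in free energy is estimated as the gap in electronic energy, plus or minus 1.0 kcal/mol in eight cases of ten; the barriers themselves move somewhat further: 0.6 kcal/mol in the median against 0.5 kcal/mol, less than twice as far; these numbers leave aside how near the harmonic treatment comes to the truth.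

The gap of this pair moves by 1.0 kcal/mol, which lies within the 1.0 kcal/mol that covers eight cases of ten; the order of the two is too close to call in electronic energy and called in free energy, with the acetyl(methyl)amino member the lower.

How often such an estimate holds was counted on some computed cases of the class; for further cases it may hold less often.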